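`N#Cc1ccc([C:9]([CH2:5][CH2:7][CH:4]=[CH2:1])=[CH2:3])cc1`

Start with the ring: six atoms, C1, C4, C7, C5, C9 and C3, strung in that order along the open chain of `N#Cc1ccc([C:9]([CH2:5][CH2:7][CH:4]=[CH2:1])=[CH2:3])cc1>>N#Cc1ccc([C:9](=[CH2:5])[CH2:3][CH2:1][CH:4]=[CH2:7])cc1`. On the left, C1 and C3 are the two methylene ends of the chain. C1 is doubly bonded to C4, and C3 is doubly bonded to C9, which also carries the aryl group with the cyano group on it. C7 and C5 are the two methylene links in between. On the right, C5 is the methylene end on C9, C7 is the methylene end on C4, and C3 and C1 are the links. Reading across the arrow, C1-C3 forms and closes the ring, and C7-C5 breaks to open it again. C1-C4 drops to a single bond, C4-C7 rises to a double bond, C5-C9 rises to a double bond, and C9-C3 drops to a single bond. The optimised saddle point has these six atoms in a boat. The step drawn here, read from left to right, is a Cope rearrangement. The molecules on the two sides of this step are the same, though atoms have changed places: the step is degenerate.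

Open questions for later me: how high is the barrier, how many numbers does that one saddle point carry, and does a continuum solvent move it?

For the energies in these notes, unless the sentence names something else, read every energy as electronic energy at ωB97M-V/def2-TZVP on geometries from B3LYP-D3(BJ)/def2-SVP in the gas phase and every barrier as measured from the reactant at its lowest located minimum. The step has a barrier that comes to 43.7 kcal/mol in electronic energy above the reactant at its lowest located minimum at ωB97M-V/def2-TZVP//B3LYP-D3(BJ)/def2-SVP in the gas phase.

Now the level alone. One set of structures, the saddle point and the minima on both sides as optimised at B3LYP-D3(BJ)/def2-SVP, gives a barrier in electronic energy above the reactant at its lowest located minimum in the gas phase of 37.3 kcal/mol at B3LYP-D3(BJ)/def2-SVP, 41.2 kcal/mol at M06-2X/6-311+G(d,p), 38.7 kcal/mol at PBE0-D3(BJ)/def2-TZVP and 43.7 kcal/mol at ωB97M-V/def2-TZVP. Worth writing down as a shift, going from B3LYP-D3(BJ)/def2-SVP to M06-2X/6-311+G(d,p)//B3LYP-D3(BJ)/def2-SVP, in electronic energy in the gas phase, raises the barrier, counted from the reactant at its lowest located minimum, by 3.9 kcal/mol. Likewise, going from B3LYP-D3(BJ)/def2-SVP to PBE0-D3(BJ)/def2-TZVP//B3LYP-D3(BJ)/def2-SVP, in electronic energy in the gas phase, raises the barrier, counted from the reactant at its lowest located minimum, by 1.4 kcal/mol.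

Last, the continuum models. At B3LYP-D3(BJ)/def2-SVP, in electronic energy, a conductor-like polarizable continuum model of acetonitrile in place of the gas phase moves the barrier, counted from the reactant at its lowest located minimum, by 0.3 kcal/mol: the two values count as about the same. In the same way, at B3LYP-D3(BJ)/def2-SVP, in electronic energy, the SMD (solvation model based on density) continuum model of acetonitrile in place of the gas phase moves the barrier, counted from the reactant at its lowest located minimum, by 0.4 kcal/mol: the two values count as about the same. Switching the medium, at B3LYP-D3(BJ)/def2-SVP, in electronic energy, a conductor-like polarizable continuum model of toluene in place of the gas phase moves the barrier, counted from the reactant at its lowest located minimum, by 0.1 kcal/mol: the two values count as about the same. And at B3LYP-D3(BJ)/def2-SVP, in electronic energy, the SMD (solvation model based on density) continuum model of toluene in place of the gas phase moves the barrier, counted from the reactant at its lowest located minimum, by 0.2 kcal/mol: the two values count as about the same.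

Where does the step lead? The step has a reaction energy of -1.6 kcal/mol in electronic energy between the minima at the two ends of the path at B3LYP-D3(BJ)/def2-SVP in the gas phase. The calculation also gives a reaction energy of -1.8 kcal/mol in electronic energy between the minima at the two ends of the path at ωB97M-V/def2-TZVP//B3LYP-D3(BJ)/def2-SVP in the gas phase.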